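`C=[C:4]1[N-:5][N@H+:6]1[CH2:7]C`

Which bond has to be made and which has to be broken, C7-N5 or C7-N6? Read it from the drawing: `C=[C:4]1[N-:5][N@H+:6]1[CH2:7]C>>C=[C:4]1[N:5]([CH2:7]C)[NH:6]1`. The class of this step gathers steps that start from one molecule, drawn from two public data sets and recomputed at one level, in each of which, as here, a carbon-nitrogen bond forms and a carbon-nitrogen bond breaks. The sorting looks at the changing bonds and at which of them share an atom, at nothing beyond in the molecule; the members hold up to 9 non-hydrogen atoms.

Now to the molecule itself. What have you got on the left? A three-membered ring of one carbon and two nitrogens, with a formal charge on each nitrogen. The ring carbon is C4, and it bears an exocyclic methylene group through a double bond. N5 stands next to C4 in the ring; it has no hydrogen and no substituent, and it carries the formal negative charge. N6, its neighbour, carries the formal positive charge, and it bears one hydrogen and an ethyl group, attached through the methylene carbon C7. Which atom do the two changing bonds share? C7, which carries a methyl group. Look at its two nitrogens: C7-N6 breaks, and C7-N5 forms in the same step. And what do you find on the right? N5 now bears the ethyl group, N6 has its hydrogen as its one substituent, and both nitrogens are neutral.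

The two barriers are taken from the minimum at the reactant end of the path; one level serves throughout, B3LYP-D3(BJ)/def2-SVP, for geometries and harmonic frequencies too; free energies are for an ideal gas at 1 atm, 298.15 K; in this class one molecule passes through the saddle point. To reach a free energy of activation the electronic barrier is corrected for zero-point energy, for thermal enthalpy and, through minus the temperature times its change, for entropy. For this step the calculation gives 61.6 kcal/mol in electronic energy and 58.6 kcal/mol in free energy: its correction is -3.0 kcal/mol. One molecule keeps its translation and nearly all its rotation: the entropy term alone comes to -0.4 kcal/mol. Over 49 counted steps of the class: a median correction of -1.8 kcal/mol, -3.2 kcal/mol to -1.0 kcal/mol for four in five; this step's correction lies inside that range. A margin of 1.4 kcal/mol around the electronic barrier less 1.8 kcal/mol took in at least four in five of these steps: keep it for a further step. Here: 61.6 kcal/mol less 1.8 kcal/mol leaves 59.8 kcal/mol, against 58.6 kcal/mol computed: 1.2 kcal/mol apart, inside the margin.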